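`O=c1o[cH:9][cH:2][cH:7][cH:1]1.c1coc([C:6]#[CH:5])c1`

Two bonds have to be made, C1-C6 and C9-C5, in the reaction `O=c1o[cH:9][cH:2][cH:7][cH:1]1.c1coc([C:6]#[CH:5])c1>>O=C1O[C@H:9]2[CH:2]=[CH:7][C@@H:1]1[C:6](c1ccco1)=[CH:5]2`. As drawn, from left to right, this step is a Diels-Alder reaction of a 2-pyrone with an alkyne. On the left stands a pyrone, a six-membered ring of five carbons and one oxygen that carries a carbonyl group. Its other four ring carbons run C9, C2, C7, C1, each with one hydrogen; C9 is bonded to the ring oxygen and C1 to the carbonyl carbon. The partner is an ethynylfuran: C5 is the terminal carbon of the alkyne and holds a hydrogen, and C6 holds the furan ring, joined through the furan carbon next to the furan oxygen. On the right stands a single bicyclic lactone. C1 and C9 are its bridgeheads, linked by three bridges of two atoms each: the ring oxygen with the carbonyl carbon, C2 with C7, and C5 with C6. Each bridgehead is a stereocentre as drawn. No two atoms bonded on the left are parted on the right. Among the multiple bonds, C1-C7 drops to a single bond, C2-C9 drops to a single bond, C7-C2 rises to a double bond, and C6-C5 drops from a triple to a double bond. Electronic energies in the gas phase are used throughout; reaction energies are differences between the separate, relaxed molecules of the two sides; the two levels differ in how the energy is computed, not in the structures: the geometries are those of B3LYP-D3(BJ)/def2-SVP. This step's reaction energy reads -39.7 kcal/mol at B3LYP-D3(BJ)/def2-SVP and -33.2 kcal/mol at B3LYP-D3(BJ)/def2-TZVP, a shift of +6.5 kcal/mol. Among the 389 steps counted for this class, the shift has a median of +7.0 kcal/mol, eight of ten from +6.3 kcal/mol to +8.0 kcal/mol; among those counted, this step lies inside that span. For a further step in this class, add 7.0 kcal/mol to its reaction energy at B3LYP-D3(BJ)/def2-SVP to estimate the one at B3LYP-D3(BJ)/def2-TZVP, allowing 1.0 kcal/mol (how far that span reaches from its median); it is the shift's spread that the margin measures: how near either level comes to the true value is another matter. Applied to this step, the rule turns -39.7 kcal/mol into -32.7 kcal/mol (plus 7.0 kcal/mol), against -33.2 kcal/mol at B3LYP-D3(BJ)/def2-TZVP, a gap of 0.5 kcal/mol, inside the margin. B3LYP-D3(BJ)/def2-TZVP puts this step's reaction energy too high: on the same geometries ωB97M-V/def2-TZVP gives -41.8 kcal/mol.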